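Start with what is drawn. The nitrone `CC(=O)/[CH:1]=[N+:6](/C)[O-:5]` has an acetyl group and a hydrogen on C1, a methyl group on N6, and O5 on N6 with the formal negative charge. The alkyne `COB(OC)[C:4]#[CH:3]` has two different ends: C3 carries a hydrogen, and C4 carries the boron with its two methoxy groups. C1 and O5 are the two ends of the nitrone that join the alkyne, and the alkyne can be laid across them in two ways.

One way joins C1 to C3 and O5 to C4, placing the boron-bearing carbon on oxygen: `CC(=O)/[CH:1]=[N+:6](/C)[O-:5].COB(OC)[C:4]#[CH:3]>>COB(OC)[C:4]1=[CH:3][C@@H:1](C(C)=O)[N:6](C)[O:5]1`. This is the substituted carbon at oxygen path. The other way joins C1 to C4 and O5 to C3, placing the boron-bearing carbon on C1: `CC(=O)/[CH:1]=[N+:6](/C)[O-:5].COB(OC)[C:4]#[CH:3]>>COB(OC)[C:4]1=[CH:3][O:5][N:6](C)[C@H:1]1C(C)=O`. This is the substituted carbon at carbon path. Either way the product holds a five-membered ring, C1-N6 drops to a single bond, and C3-C4 drops to a double bond.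

From the structures alone, the forecaster reasoned that O5 would be the nucleophilic end of the nitrone. It reasoned that the boron would draw electron density out of the triple bond and leave C3 as the more electrophilic alkyne carbon. The forecaster expected that O5 adding to C3 would be the well-matched pairing, with the boron taking up any negative charge that gathered on C4. It thought that the rival path would force O5 onto C4, and that the boron could give no help with charge on C3. The forecaster mistakenly reasoned that the boron group should lie away from the methyl and acetyl groups in the substituted carbon at carbon path, which in fact puts the boron-bearing C4 next to the acetyl-bearing C1. The forecaster expected that the substituted carbon at carbon path would have the lower barrier, by a clear gap.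

What follows is electronic energy at ωB97M-V/def2-TZVP on geometries from B3LYP-D3(BJ)/def2-SVP in the gas phase, with each barrier counted from the separated molecules, wherever nothing else is named. On the ordering of the two paths: the blind forecast that the substituted carbon at carbon path would have the lower barrier holds: the barrier in electronic energy above the separated molecules at ωB97M-V/def2-TZVP//B3LYP-D3(BJ)/def2-SVP in the gas phase on the substituted carbon at carbon path, 7.9 kcal/mol, is lower than that on the substituted carbon at oxygen path, 9.2 kcal/mol. The blind forecast of 3.0 kcal/mol for the gap by which the substituted carbon at carbon path would lie below the other, both barriers taken in electronic energy above the separated molecules at ωB97M-V/def2-TZVP//B3LYP-D3(BJ)/def2-SVP in the gas phase, came out 1.7 kcal/mol too large, which counts as a hit.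

Next come the transition states. For these, bond orders are Wiberg bond orders in the IAO basis, at B3LYP-D3(BJ)/def2-SVP. Both are s-trans at the acetyl carbonyl, and in both the reacting atoms form a ring of five atoms. The calculation finds C1-C3 at 1.98 Å and O5-C4 at 2.31 Å at the transition state of the substituted carbon at oxygen path. At the transition state of the substituted carbon at oxygen path, C1-C3 is further along than O5-C4. On the other path, the optimised structure has C1-C4 at 2.25 Å and O5-C3 at 1.94 Å at the transition state of the substituted carbon at carbon path.

Some of the levels tried name the other path, and the verdict here is the one at ωB97M-V/def2-TZVP: the substituted carbon at carbon path is favoured over the substituted carbon at oxygen path, of the paths computed. The barrier in electronic energy above the separated molecules at ωB97M-V/def2-TZVP//B3LYP-D3(BJ)/def2-SVP in the gas phase of the substituted carbon at carbon path lies 1.3 kcal/mol below that of the substituted carbon at oxygen path.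

How do the two saddle points compare? The transition state is early in both paths. The mean share of their change in bond order that the two forming bonds have made at the transition state of the substituted carbon at oxygen path, 34%, and that at the transition state of the substituted carbon at carbon path, 34%, are about the same. The balance between the two forming bonds is a separate question: the synchronicity at the transition state of the substituted carbon at carbon path, 0.89, is larger than that at the transition state of the substituted carbon at oxygen path, 0.69. Beyond the saddle points, the reaction energy in electronic energy between the separate, relaxed molecules of the two sides at ωB97M-V/def2-TZVP//B3LYP-D3(BJ)/def2-SVP in the gas phase on the substituted carbon at carbon path, -47.2 kcal/mol, is lower than that on the substituted carbon at oxygen path, -45.1 kcal/mol. Last comes the level used for the geometries: the barrier in electronic energy above the separated molecules at B3LYP-D3(BJ)/def2-SVP in the gas phase on the substituted carbon at oxygen path, 4.3 kcal/mol, and that on the substituted carbon at carbon path, 3.8 kcal/mol, are about the same.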